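In `CC[C:8]([CH:6]=[O:5])=[C:1](C)[CH3:4]>>CC/[C:8](=[CH:6]/[OH:5])[C:1](C)=[CH2:4]`, C8 carries an ethyl group and the aldehyde carbon C6, whose oxygen is O5, and C8 is double-bonded to C1. C1 carries two methyl groups, and the one labelled C4 holds the hydrogen H4. The step drawn here, read from left to right, is a [1,5] sigmatropic shift of hydrogen from a methyl group, cis to the carbonyl group, to the oxygen of an enone or enal, giving a dienol. The reactant is an enal whose alkene carbons C8 and C1 bear no hydrogen, while C6 bears one. H4 passes from C4 to O5: the H4-C4 bond breaks and the H4-O5 bond forms. C4-C1 rises to a double bond, C1-C8 drops to a single bond, C8-C6 rises to a double bond, and C6-O5 drops to a single bond. In the product `[CH2:4]=[C:1](C)/[C:8](=[CH:6]\[OH:5])CC`, O5 bears the former H4 as a hydroxyl group on C6, and C4 is a methylene end. Counted from the reactant at its lowest located minimum: electronic energies, gas phase, geometries from B3LYP-D3(BJ)/def2-SVP throughout. +0.3 kcal/mol: by so much this step's barrier moves from M06-2X/def2-TZVP, 29.3 kcal/mol, to ωB97M-V/def2-TZVP, 29.6 kcal/mol. The 225 steps of its class computed alike show +0.5 kcal/mol in the median for that change, eight of ten between +0.2 kcal/mol and +0.8 kcal/mol: this step lies inside that span. The barrier at ωB97M-V/def2-TZVP of a next step computed alike is estimated by its barrier at M06-2X/def2-TZVP with the class's median added, give or take 0.3 kcal/mol: no fewer than eight of ten counted steps lay within the allowance. Left as it stands, this step's 29.3 kcal/mol at M06-2X/def2-TZVP lies 0.3 kcal/mol from its barrier at ωB97M-V/def2-TZVP; with the median added the sum reads 29.8 kcal/mol and misses by 0.2 kcal/mol: within the allowance. The 225 steps counted include this step.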